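`C[N+:4]([C-:5](c1ccccc1F)[CH:2]=[CH2:1])=[CH2:3]>>C[N:4]1[C:5](c2ccccc2F)=[CH:2][CH2:1][CH2:3]1`

`CO[C-:5]([CH:2]=[CH2:1])[N+:4](C)=[CH2:3]>>CO[C:5]1=[CH:2][CH2:1][CH2:3][N:4]1C`

Taken from left to right as drawn, the one reaction is a 1,5-electrocyclisation of a C-vinyl azomethine ylide and so is the other.

The 2-fluorophenyl member and the methoxy member share one reacting chain of five labelled atoms, running C1, C2, C5, N4, C3. On each left-hand side this chain is open: the terminal methylene carbon C1 is double-bonded to C2, and C2 is singly bonded to C5. C5 carries a formal negative charge and is bonded to N4, which carries a formal positive charge and is double-bonded to the methylene carbon C3. Each right-hand side is a neutral five-membered ring of N4, C5, C2, C1 and C3. The one new bond is C3-C1, which joins the two ends of the chain and closes the ring. No atom pair loses its connection: C2-C1 drops to a single bond, N4-C3 drops to a single bond, and C5-C2 rises to a double bond. The one group changed is the substituent on C5: a 2-fluorophenyl ring in the 2-fluorophenyl member, with fluorine on the ring carbon adjacent to the one bonded to C5, and a methoxy group, attached through its oxygen, in the methoxy member. On both sides of each reaction this group stands directly on C5, an atom whose bonds change.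

Lower means further towards the negative; at 1.0 kcal/mol or less apart, two reaction energies are too close to call; the four reaction energies are electronic energies, computed at B3LYP-D3(BJ)/def2-SVP; a reaction energy is, for both members, the difference between the reactant and the product, each at its lowest located minimum, left-hand side subtracted from right-hand side; the same structures, those optimised in the gas phase, are used in both media.

The 2-fluorophenyl member has a reaction energy of -36.6 kcal/mol in the gas phase, the methoxy member one of -42.5 kcal/mol: the methoxy member is lower in reaction energy by 5.9 kcal/mol.

In a conductor-like polarizable continuum model of acetonitrile, -35.7 kcal/mol is computed as the reaction energy of the 2-fluorophenyl member, -40.0 kcal/mol as that of the methoxy member; the two differ by 4.3 kcal/mol, with the methoxy member the lower.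

Run the methoxy member's reaction forwards and the 2-fluorophenyl member's backwards, on paper: the energy of that exchange is the methoxy member's reaction energy less the 2-fluorophenyl member's.

On going from the gas phase to the conductor-like model of acetonitrile the reaction energy of the 2-fluorophenyl member shifts by +0.9 kcal/mol, the one of the methoxy member by +2.5 kcal/mol: the difference goes from -5.9 kcal/mol to -4.3 kcal/mol, a change of 1.6 kcal/mol.

For this class the count runs over 122 pairs, which draw on 78 reactions: a pair's difference changes by a median of 0.7 kcal/mol, against 1.8 kcal/mol for a reaction energy alone, both as sizes; in eight pairs out of ten the change is 1.5 kcal/mol or less; of 107 pairs with a lower member in the gas phase, that member is still the lower in the conductor-like model of acetonitrile in 93, the other one in 1, and the call is too close in 13; this pair is part of that count.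

For one more pair from the class, the difference in the gas phase is kept as the estimate in the conductor-like model of acetonitrile, with 1.5 kcal/mol either way covering eight cases out of ten; of the 107 ranked pairs the ranking survives in 93; one reaction energy alone shifts by 1.8 kcal/mol in the median, at least double the 0.7 kcal/mol of a difference; whether the continuum model is right in itself, these counts do not say.

This pair's own difference changes by 1.6 kcal/mol between the two settings, outside the rule's 1.5 kcal/mol; the ranking is the same both times: the methoxy member lies lower in the gas phase and in the conductor-like model of acetonitrile.

How often such an estimate holds was counted on some computed cases of the class; for further cases it may hold less often.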